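The diene `[CH2:4]=[CH:2]/[CH:8]=[CH:1]/COC` carries a methoxymethyl group on C1, and the diene `[CH2:4]=[CH:2]/[CH:8]=[CH:1]/c1ccco1` carries a 2-furyl group on that same carbon. C4, at the opposite end of each diene, is a methylene end. The partner in both cases is the aldehyde `[O:3]=[CH:5]C1OCCO1`, whose carbon C5 is bonded to a five-membered ring holding two oxygens.

What has to change? For the methoxymethyl member the reaction runs as `COC/[CH:1]=[CH:8]/[CH:2]=[CH2:4].C1COC([CH:5]=[O:3])O1>>COC[C@H:1]1[CH:8]=[CH:2][CH2:4][O:3][C@@H:5]1C1OCCO1`. C1-C5 forms and C4-O3 forms, and the product `COC[C@H:1]1[CH:8]=[CH:2][CH2:4][O:3][C@@H:5]1C1OCCO1` holds a six-membered ring. C8-C2 rises to a double bond, while C1-C8, C2-C4 and C5-O3 each drop to a single bond. The varied group sits directly on C1, an atom that gains a bond. Both members are taken along the exo path.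

What should the swap do to the barrier? The forecaster reasoned that donation from the diene into the aldehyde would govern this step. It thought the 2-furyl ring would lend electron density through the diene because that ring is conjugated directly with C1. The forecaster judged that the oxygen of the methoxymethyl group would act weakly across its saturated carbon. The forecaster expected the 2-furyl member to have the lower barrier, and it guessed a definite margin for the gap.

Energies are given in electronic energy at ωB97M-V/def2-TZVP//B3LYP-D3(BJ)/def2-SVP in the gas phase and a barrier is counted from the separated molecules, unless something else is named. The blind forecast that the 2-furyl member would have the lower barrier holds: the barrier in electronic energy above the separated molecules at ωB97M-V/def2-TZVP//B3LYP-D3(BJ)/def2-SVP in the gas phase for the 2-furyl member, 20.5 kcal/mol, is lower than that for the methoxymethyl member, 21.7 kcal/mol. On the margin, the blind forecast of 2.5 kcal/mol for the gap by which the 2-furyl member would lie below the other, both barriers taken in electronic energy above the separated molecules at ωB97M-V/def2-TZVP//B3LYP-D3(BJ)/def2-SVP in the gas phase, came out 1.3 kcal/mol too large, which counts as a hit.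

Stated from the methoxymethyl side, the barrier in electronic energy above the separated molecules at ωB97M-V/def2-TZVP//B3LYP-D3(BJ)/def2-SVP in the gas phase of the methoxymethyl member lies 1.2 kcal/mol above that of the 2-furyl member.

What do the two transition states look like? The group stands on C1. The bond to ask about next is C1-C5, which ties that carbon to the aldehyde carbon. By bond order is meant the Wiberg bond order in the IAO basis, at B3LYP-D3(BJ)/def2-SVP. For this bond, the two members are about the same in the C1-C5 distance and the share of its change in bond order that C1-C5 has made, all at the transition state.

That leaves C4-O3, the new bond at the opposite end of the diene, between the methylene end and the aldehyde oxygen. Take its length: C4-O3 at the transition state of the 2-furyl member, 1.93 Å, is shorter than that bond at the transition state of the methoxymethyl member, 2.00 Å. In terms of bond order, the share of its change in bond order that C4-O3 has made at the transition state of the 2-furyl member, 44%, is larger than that at the transition state of the methoxymethyl member, 38%. Within the 2-furyl member, C4-O3 and C1-C5 are about equally far along at the transition state of the 2-furyl member. Along the path, the transition state is central in both members.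

Where does the step end for each diene? The reaction energy in electronic energy between the separate, relaxed molecules of the two sides at ωB97M-V/def2-TZVP//B3LYP-D3(BJ)/def2-SVP in the gas phase for the methoxymethyl member, -31.8 kcal/mol, is lower than that for the 2-furyl member, -27.6 kcal/mol.

For these same structures there is a second pair of barriers, and the barrier in electronic energy above the separated molecules at B3LYP-D3(BJ)/def2-SVP in the gas phase for the 2-furyl member, 14.9 kcal/mol, is higher than that for the methoxymethyl member, 13.6 kcal/mol.

Does the C4-O3 distance at the transition state go along with the barrier here?

In this pair the lower barrier in electronic energy above the separated molecules at ωB97M-V/def2-TZVP//B3LYP-D3(BJ)/def2-SVP in the gas phase goes with the shorter C4-O3 distance at the transition state.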